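Which bonds have to be made and broken in `C[C:9](/[CH:3]=[C:1](/c1cc(F)cc(F)c1)[CH:8]=[CH2:5])=[C:7]=O>>C[C:9]1=[CH:3][C:1](c2cc(F)cc(F)c2)=[CH:8][CH2:5][C:7]1=O`? C7-C5 forms, and five other carbon-carbon bonds change their order between the two drawings.

As drawn, from left to right, this step is a six-electron ring closure of a dienylketene to a cyclohexa-2,4-dienone.

What does the reactant hold? Its carbon chain runs C5, C8, C1, C3, C9, C7, and oxygen stands on C7. C5 is a methylene end, joined to C8 by a double bond. C8 and C3 each bear one hydrogen. C1 bears a phenyl ring with two fluorine atoms, both meta to the ring's point of attachment. C9 bears a methyl group. C7 holds both oxygen and C9 by double bonds: this is the ketene end of the chain. Across the double bond between C3 and C1, the drawing places C9 and C8 on the same side.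

What becomes of the drawn double bonds? C7-C9 drops to a single bond, C3-C1 drops to a single bond, and C8-C5 drops to a single bond. C9-C3 rises to a double bond, and C1-C8 rises to a double bond. The double bond between C7 and oxygen stays.

Does any bond break outright? None does, and no hydrogen changes its atom.

What is new in the product? The new bond C7-C5 closes a six-membered ring of carbon atoms. C7 is now a ring ketone carbon, bonded to C9 and C5. C5 is a ring methylene carbon bearing two hydrogens.

Counted from the minimum at the reactant end of the path: electronic energies, gas phase, geometries from B3LYP-D3(BJ)/def2-SVP throughout. At B3LYP-D3(BJ)/def2-SVP this step's barrier is 6.4 kcal/mol, at ωB97M-V/def2-TZVP 10.1 kcal/mol: a move by +3.7 kcal/mol. Of its class 44 steps are computed alike: for them that move has a median of +3.8 kcal/mol, and eight of ten lie between +3.3 kcal/mol and +3.9 kcal/mol: this step lies inside that span. For a next step of this class computed alike: add the class's median to the barrier at B3LYP-D3(BJ)/def2-SVP and allow for 0.5 kcal/mol: so near the sum came to the barrier at ωB97M-V/def2-TZVP in eight of ten or more of these steps. Tried on this step: 10.2 kcal/mol expected, 10.1 kcal/mol found at ωB97M-V/def2-TZVP: off by 0.1 kcal/mol, inside the allowance.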